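Begin at the reactant end of the path, before any bond has started to change. Write the step out with its labels, and you have `CCC[C:9]1=[CH:5][CH2:7][C:2](C)=[CH:3][CH2:4]1>>CCC[c:9]1[cH:5][cH:7][c:2](C)[cH:3][cH:4]1.[H][H]`. As drawn, from left to right, this step is a loss of dihydrogen from a cyclohexa-1,4-diene to an arene.

What lies in front of you at this end? One molecule, `CCC[C:9]1=[CH:5][CH2:7][C:2](C)=[CH:3][CH2:4]1`, built on a ring of six carbons. Walk round it with the labels: C9, C5, C7, C2, C3, C4, and back to C9. Two double bonds are drawn in that ring, C5-C9 and C3-C2. Between them stand two methylene carbons, C7 and C4.

Which hydrogens react? H7 sits on C7 and H4 sits on C4. Each of these two carbons carries a second hydrogen as well, and that one stays in place through the step.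

What sits next to the reacting carbons? C7 has C2 on one side, and C2 bears the methyl group; on its other side stands C5, which bears a hydrogen. C4 has C9 on one side, and C9 bears the propyl group; on its other side stands C3, again with a hydrogen. Each methylene carbon thus has one neighbour with an alkyl group and one neighbour with a hydrogen. Neither group stands on C7 or C4 itself.

How are those two carbons placed in the ring? C7 and C4 share no bond. Going round either way, you pass two ring atoms between them: C5 and C9 one way, C2 and C3 the other.

Now read across the arrow. Which bonds must change? Two bonds break, H7-C7 and C4-H4. One bond forms, H7-H4, and it gives the small product, `[H][H]`. The carbon ring stays whole and comes out as `CCC[c:9]1[cH:5][cH:7][c:2](C)[cH:3][cH:4]1`, with the methyl group still on C2 and the propyl group still on C9. The ring bonds change with them. C7-C5, C7-C2, C9-C4 and C4-C3, all drawn single in the reactant, gain double-bond character. C5-C9 and C3-C2, drawn double in the reactant, become ring bonds of the arene, and all six ring bonds are then drawn alike.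

How far have the bonds come when the path crosses its saddle point, and where does this step stand among its like?

Counted from the minimum at the reactant end of the path, the energies are electronic, at B3LYP-D3(BJ)/def2-SVP in the gas phase; how far a bond has come is measured by the share made of its change in Wiberg bond order from end to end of the path. The step has a barrier of 46.5 kcal/mol and a reaction energy of -1.2 kcal/mol. At the saddle point H7-H4 measures 1.03 Å (bond order 0.43), H7-C7 measures 1.50 Å (bond order 0.46) and C4-H4 measures 1.51 Å (bond order 0.46). On the mean the three forming and breaking bonds have come 48% of their way at the saddle point; the 92 steps of its class computed alike show a median of 48%, eight of ten between 46% and 48%: this step lies at the upper edge of that span, within a point of its end. These steps split at their median reaction energy, -2.5 kcal/mol: the more downhill half has its saddle points at a median of 47%, the other half at 48%: within a point of each other: in this class the two halves do not part; this step is of the less downhill half. Beside two other classes computed alike, from the most downhill on, each with its median reaction energy and the median of how far the bonds have come at its saddle points: a reduction of a carbonyl group by a borane (hydride from boron to carbon), 144 steps: -41.0 kcal/mol, 31%; a rearrangement of an isocyanide to a nitrile, 195 steps: -19.3 kcal/mol, 61%; this step's class, 92 steps: -2.5 kcal/mol, 48%. A next step of this step's class has 2 points to allow for around the class's median: eight of ten or more of its steps keep within that.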